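`CC(=O)[CH:6]=[N+:8]=[N-:2].CCO[CH:4]=[C:7](C)C`

Let us begin with the ring on the board: five atoms, C6, N8, N2, C4 and C7, taken from the two partners in `CC(=O)[CH:6]=[N+:8]=[N-:2].CCO[CH:4]=[C:7](C)C>>CCO[C@@H:4]1[N:2]=[N:8][C@H:6](C(C)=O)[C:7]1(C)C`. The step drawn here, read from left to right, is a 1,3-dipolar cycloaddition of a diazo compound to an alkene.

On the left we have C6, which carries a hydrogen and the carbonyl group and is joined to N8, and N8 in turn is joined to the end atom N2. As drawn, N8 bears a formal positive charge and N2 a formal negative one. On the right we have C4, which carries a hydrogen and the ethoxy group, joined by a double bond to C7, which carries two methyl groups.

Two new bonds close the ring: C6-C7 forms, and N2-C4 forms. C6-N8 drops to a single bond, and C7-C4 drops to a single bond. In the drawn ring, N2 and N8 stay joined by a double bond, and the formal charges are gone. The substituents stay where they were: the ethoxy group on C4, the two methyl groups on C7, the carbonyl group on C6. In the calculation, the transition state has the carbonyl group on C6 s-trans, with its oxygen on the side of its bond to C6 away from the double bond C6-N8.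

Let us fix our terms at the board. For all that comes, energies are given in electronic energy at B3LYP-D3(BJ)/def2-SVP in the gas phase and a barrier is counted from the complex of the two partners, unless something else is named. For the bonds, the bond orders are of Wiberg's kind, in the IAO basis and the charges are IAO charges.

We have three things to ask of this path, and we take them one at a time. Where does the transition state lie? The transition state comes at 39% of the stretch of the path in which the bonds change. How far have the bond changes come at that point? Judged by how far the bond changes have come at the transition state, 37% on average (under 40% early, over 60% late), the transition state is early; the per cent of the stretch says where it lies on the way, which is another measure. How high does it stand? The climb comes out as a 27.2 kcal/mol barrier at B3LYP-D3(BJ)/def2-SVP in the gas phase, in electronic energy, above the complex of the two partners. Beside it stands a 29.7 kcal/mol barrier at ωB97M-V/def2-TZVP//B3LYP-D3(BJ)/def2-SVP in the gas phase, in electronic energy, above the complex of the two partners.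

Along the path the bonds change in one stage. Let us now read C6-C7 and N2-C4 on the path. Once 50% of the stretch of the path in which the bonds change lies behind, the electronic energy at B3LYP-D3(BJ)/def2-SVP in the gas phase has come to 25.6 kcal/mol above the complex of the two partners; C6-C7 measures 2.12 Å (bond order 0.50), N2-C4 measures 2.10 Å (0.47).

We stay with C6, C7, N2 and C4 for the next look. Once 99% of that stretch lies behind, the energy has come to -7.2 kcal/mol; C6-C7 measures 1.62 Å (bond order 0.92), N2-C4 measures 1.64 Å (0.86).

The path goes on beyond the point at 99% of that stretch: the energy there is still 5.5 kcal/mol above the minimum at the product end of the path. The calculation gives a reaction energy of -12.7 kcal/mol at B3LYP-D3(BJ)/def2-SVP in the gas phase, in electronic energy, between the minima at the two ends of the path. This step's reaction energy is better taken from ωB97M-V/def2-TZVP, which on the same geometries gives -22.5 kcal/mol.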